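`N[C:4](C[CH2:7]O)=[O:6]`

I start with the ring of reacting atoms. C4, C7, H7 and O6 form a ring of four atoms at the transition state. The whole step for the hydroxy member is `N[C:4](C[CH2:7]O)=[O:6]>>N[C@@:4]1([OH:6])C[C@@H:7]1O`. I read the bonds off it. C4-C7 forms. O6-H7 forms. C7-H7 breaks. C4-O6 drops to a single bond. The product carries a ring of three carbons, with an amino group and a hydroxy group on one of them.

Now the partner reaction. The hydroxymethyl member is `N[C:4](C[CH2:7]CO)=[O:6]>>N[C@:4]1([OH:6])C[C@H:7]1CO`. I compare the two line by line. The amide end is unchanged. The methylene link is unchanged. The one change is the group on C7: a hydroxy group in one, a hydroxymethyl group in the other. C7 is a reacting atom itself. It gives up H7 and takes a new bond to C4. The change sits directly on an atom that gains one bond and gives up another.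

What is open? How high is each barrier? Does the C7-H7 distance at the saddle point respond to the group on C7? How far has each bond come? Where does each step end?

Energies come next, and I fix the convention: what follows is electronic energy at ωB97M-V/def2-TZVP on geometries from B3LYP-D3(BJ)/def2-SVP in the gas phase wherever nothing else is named, with each barrier counted from the minimum at the reactant end of the path. For the two barriers, the calculation finds that going from the hydroxymethyl member to the hydroxy member raises the barrier in electronic energy above the minimum at the reactant end of the path at ωB97M-V/def2-TZVP//B3LYP-D3(BJ)/def2-SVP in the gas phase by 5.5 kcal/mol, from 79.1 kcal/mol to 84.6 kcal/mol.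

On to the transition states. The group stands on C7. I ask about C7-H7 at once. In the optimised structures, C7-H7 at the transition state of the hydroxy member, 2.13 Å, is shorter than that bond at the transition state of the hydroxymethyl member, 2.17 Å.

Before I talk about progress of bonds, one definition: bond orders are Wiberg bond orders in the IAO basis, at B3LYP-D3(BJ)/def2-SVP. Next I take C4-C7, the other bond at C7. In the hydroxy case, C7-H7 is further along than C4-C7 at the transition state of the hydroxy member. Against the bond to oxygen, at the transition state of the hydroxy member, C4-C7 is less advanced than O6-H7.

I turn to the hydroxymethyl member and put the same two questions. Here C7-H7 is further along than C4-C7 at the transition state of the hydroxymethyl member. Likewise, at the transition state of the hydroxymethyl member, C4-C7 is less advanced than O6-H7.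

Where on the path do the saddle points lie? By the computed structures, the transition state is late in both members.

What remains of the geometry and the bond orders, set side by side? I find that the two members are about the same in the C4-C7 distance, the O6-H7 distance, the share of its change in bond order that C4-C7 has made, the share of its change in bond order that O6-H7 has made and the share of its change in bond order that C7-H7 has made, all at the transition state.

Then the end of each step, the cyclopropane products `N[C@@]1(O)C[C@@H]1O` and `N[C@]1(O)C[C@H]1CO`. At the product end, the reaction energy in electronic energy between the minima at the two ends of the path at ωB97M-V/def2-TZVP//B3LYP-D3(BJ)/def2-SVP in the gas phase for the hydroxymethyl member, 37.4 kcal/mol, is lower than that for the hydroxy member, 39.5 kcal/mol.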